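Look at the two molecules as drawn, and start with the atoms that react. The 2-chlorophenyl member does this: `CC/[N:6]=[C:5](\C)[O:3][C:4](=O)c1ccccc1Cl>>CC[N:6]([C:5](C)=[O:3])[C:4](=O)c1ccccc1Cl`. The difluoromethyl member does this: `CC/[N:6]=[C:5](\C)[O:3][C:4](=O)C(F)F>>CC[N:6]([C:5](C)=[O:3])[C:4](=O)C(F)F`. What do you see around the reacting atoms? In both, O3 bridges C4 and C5. C5 carries a methyl group and a double bond to N6, and N6 carries an ethyl group. C4 is a carbonyl carbon. What has to happen? The new bond N6-C4 forms and O3-C4 breaks, and the acyl group moves from O3 to N6. Meanwhile C5-O3 rises to a double bond and C5-N6 drops to a single bond. And what have we changed? Just one thing, the group on C4: a 2-chlorophenyl ring in one member, a difluoromethyl group in the other. You can see that the change sits directly on an atom that gains one bond and loses another.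

Before any number, what would the structures lead you to expect? The forecaster reasoned that anything making C4 more electron-poor should lower the barrier. Two fluorines on the neighbouring carbon should pull density from C4 and make it a better acceptor for the lone pair on N6. The aryl ring should conjugate with the carbonyl and make C4 a poorer electrophile. The forecaster thought that the ortho chlorine would recover some reactivity, but it judged that the residual conjugation would outweigh a weak inductive pull. The forecaster concluded that the difluoromethyl member would have the lower barrier, and it guessed a size for the gap.

The setting, unless another is named: electronic energy, ωB97M-V/def2-TZVP//B3LYP-D3(BJ)/def2-SVP, the gas phase, with a barrier measured from the reactant at its lowest located minimum. The blind forecast that the difluoromethyl member would have the lower barrier holds: the barrier in electronic energy above the reactant at its lowest located minimum at ωB97M-V/def2-TZVP//B3LYP-D3(BJ)/def2-SVP in the gas phase for the difluoromethyl member, 12.1 kcal/mol, is lower than that for the 2-chlorophenyl member, 17.9 kcal/mol. How far apart are the two? The barrier in electronic energy above the reactant at its lowest located minimum at ωB97M-V/def2-TZVP//B3LYP-D3(BJ)/def2-SVP in the gas phase of the difluoromethyl member lies 5.8 kcal/mol below that of the 2-chlorophenyl member. As for the size of that gap, the blind forecast of 5.0 kcal/mol for the gap by which the difluoromethyl member would lie below the other, both barriers taken in electronic energy above the reactant at its lowest located minimum at ωB97M-V/def2-TZVP//B3LYP-D3(BJ)/def2-SVP in the gas phase, came out 0.8 kcal/mol too small, which counts as a hit.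

Now open up the two transition states. The charges are IAO charges and the bond orders are of Wiberg's kind, in the IAO basis, at B3LYP-D3(BJ)/def2-SVP. The transition state is central in both members. The two members are about the same in the mean share of their change in bond order that the two forming and breaking bonds have made and the charge on N6, all at the transition state.

Start at C4, the atom that bears the change. The optimised structures carry 0.49 e on C4 at the transition state of the 2-chlorophenyl member, set against 0.47 e on C4 at the transition state of the difluoromethyl member. Now take the two bonds at that carbon. N6-C4 and O3-C4 are about equally far along at the transition state of the difluoromethyl member. How evenly do the bond changes run in each member? The synchronicity at the transition state of the difluoromethyl member, 0.99, is larger than that at the transition state of the 2-chlorophenyl member, 0.93. Next, turn to O3, the atom that C4 lets go. The charge on O3 at the transition state of the difluoromethyl member, -0.40 e, is more positive than that at the transition state of the 2-chlorophenyl member, -0.44 e.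

Where does the step end? The reaction energy in electronic energy between the reactant and the product, each at its lowest located minimum at ωB97M-V/def2-TZVP//B3LYP-D3(BJ)/def2-SVP in the gas phase for the difluoromethyl member, -19.9 kcal/mol, is lower than that for the 2-chlorophenyl member, -17.8 kcal/mol. And what about the barriers at the level that gave the geometries? The barrier in electronic energy above the reactant at its lowest located minimum at B3LYP-D3(BJ)/def2-SVP in the gas phase for the difluoromethyl member, 11.4 kcal/mol, is lower than that for the 2-chlorophenyl member, 16.4 kcal/mol.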